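At the reactant end of the path no bond has started to change, and the structures alone say what has to happen. The reaction as drawn is `C1C[C@H:8]2[N:6]=[N:4][C@@H:2]1[CH:1]=[N:7]2>>C1C[CH:8]=[N:7][CH:1]=[CH:2]1.[N:4]#[N:6]`. The step drawn here, read from left to right, is a retro-Diels-Alder loss of dinitrogen from the bicyclic adduct of an azine and an alkene. The reactant is a bicycle with two bridgehead carbons, C2 and C8, joined by three bridges of two atoms each. One bridge is the nitrogen pair N4 and N6, joined by a double bond, with N4 bonded to C2 and N6 bonded to C8. Another bridge runs from C2 through C1 and N7 to C8, with a double bond between C1 and N7. The remaining bridge consists of two methylene groups bonded to each other, one of them attached to C2 and the other to C8. Any two bridges close a six-membered ring with the bridgeheads, which gives the skeleton three such rings. Each of C2, C8 and C1 bears one hydrogen, and N4, N6 and N7 bear none. Neither bridgehead carries any group other than hydrogen: the neighbours of C2 are C1, N4 and a methylene group, and those of C8 are N7, N6 and a methylene group. Two bonds break, C2-N4 and N6-C8. These are the two bonds that tie the nitrogen pair to the carbon skeleton, so N4 and N6 leave as dinitrogen, and N4-N6 rises to a triple bond. What stays behind is a single six-membered ring. It holds C1, C2, N7, C8 and the two methylene groups. In this ring C2-C1 rises to a double bond, N7-C1 drops to a single bond and C8-N7 rises to a double bond. The atoms C8, N7, C1 and C2 thus make a chain of double, single and double bonds. No hydrogen moves in the step. Between these two ends lies the saddle point of the step, and what remains to ask is how high it stands and how far the two breaking bonds have come at it. Counted from the minimum at the reactant end of the path, the energies are electronic, at B3LYP-D3(BJ)/def2-SVP in the gas phase; how far a bond has come is measured by the share made of its change in Wiberg bond order from end to end of the path. The step has a barrier of 7.7 kcal/mol and a reaction energy of -32.7 kcal/mol. At the saddle point C2-N4 measures 1.86 Å (bond order 0.56) and N6-C8 measures 1.79 Å (bond order 0.59). At the saddle point the two breaking bonds have come 39% of their way on the mean; its class, 376 steps computed alike, has a median of 39%, with eight of ten from 36% to 42%: this step lies inside that span. These steps split at their median reaction energy, -35.3 kcal/mol: the more downhill half has its saddle points at a median of 38%, the other half at 39%: within a point of each other: in this class the two halves do not part; this step is of the less downhill half. Its class beside two others computed alike, in the order of their median reaction energies; each gives that median and the median of how far the bonds have come at the saddle points: this step's class, 376 steps: -35.3 kcal/mol, 39%; a retro-Diels-Alder loss of dinitrogen from a 3,6-dihydropyridazine to a diene, 337 steps: -31.5 kcal/mol, 39%; a retro-Diels-Alder loss of an alkene from a bicyclooctadiene to an arene, 125 steps: -4.9 kcal/mol, 51%. Eight of ten or more of the steps of this step's class keep within 3 points of its median; allow for as much on a next step of the class.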